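Question: for the step `COC(=O)[c:7]1o[cH:6][cH:3][cH:2]1.COC(=O)OC[CH:8]=[O:4]>>COC(=O)OC[C@H:8]1[C@@H:6]2O[C@@:7](C(=O)OC)([CH:2]=[CH:3]2)[O:4]1`, how high is the barrier at each level of theory applied to its structures, and how far apart do those levels put it?

The ring of atoms in which the bonds change at the saddle point has six members, C6, C3, C2, C7, O4 and C8, and the transition state is endo. As drawn, from left to right, this step is a hetero-Diels-Alder reaction of a diene with a heterodienophile. In `COC(=O)[c:7]1[cH:2][cH:3][cH:6]o1` the five-membered ring contains one oxygen, C6 and C7 are the two carbons bonded to that oxygen, and C7 carries the ester group. In `COC(=O)OC[CH:8]=[O:4]` C8 and O4 are the carbon and the oxygen of the aldehyde group. Two bonds form in the same step: C6-C8 and C7-O4. C8-O4 drops to a single bond. C6-C3 drops to a single bond, C2-C7 drops to a single bond, and C3-C2 rises to a double bond. In the product, C6 and C7 are joined by three bridges: the ring oxygen, the pair C3 and C2, and the pair C8 and O4.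

The saddle point and the minima on both sides were optimised at B3LYP-D3(BJ)/def2-SVP, and each other level is a single point on those structures. What barrier does each level give for this step? What reaction energy does each give? By how much does each single point differ from the level of the optimisation?

Unless something else is named, an energy here is an electronic energy at B3LYP-D3(BJ)/def2-SVP in the gas phase and a barrier is counted from the separated molecules. The level of the optimisation gives a barrier of 22.7 kcal/mol at B3LYP-D3(BJ)/def2-SVP in the gas phase, in electronic energy, above the separated molecules. The first single point returns a barrier of 24.4 kcal/mol at M06-2X/6-311+G(d,p)//B3LYP-D3(BJ)/def2-SVP in the gas phase, in electronic energy, above the separated molecules. The second single point returns a barrier of 26.0 kcal/mol at M06-2X/def2-TZVP//B3LYP-D3(BJ)/def2-SVP in the gas phase, in electronic energy, above the separated molecules.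

Now the reaction energies. The level of the optimisation gives a reaction energy of 8.9 kcal/mol at B3LYP-D3(BJ)/def2-SVP in the gas phase, in electronic energy, between the separate, relaxed molecules of the two sides. The first single point returns a reaction energy of 4.2 kcal/mol at M06-2X/6-311+G(d,p)//B3LYP-D3(BJ)/def2-SVP in the gas phase, in electronic energy, between the separate, relaxed molecules of the two sides. The second single point returns a reaction energy of 5.7 kcal/mol at M06-2X/def2-TZVP//B3LYP-D3(BJ)/def2-SVP in the gas phase, in electronic energy, between the separate, relaxed molecules of the two sides.

That leaves the size of each shift in the barrier. Going from B3LYP-D3(BJ)/def2-SVP to M06-2X/6-311+G(d,p)//B3LYP-D3(BJ)/def2-SVP, in electronic energy in the gas phase, raises the barrier, counted from the separated molecules, by 1.7 kcal/mol. In the same way, going from B3LYP-D3(BJ)/def2-SVP to M06-2X/def2-TZVP//B3LYP-D3(BJ)/def2-SVP, in electronic energy in the gas phase, raises the barrier, counted from the separated molecules, by 3.3 kcal/mol.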